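Question: what is the barrier of the step `N#CC[C:6](CC#N)=[S+:1][O-:9].C[C:5]#[C:2]C(F)F>>C[C:5]1=[C:2](C(F)F)[C:6](CC#N)(CC#N)[S:1][O:9]1`, given that one saddle point can be quoted as several numbers?

Two bonds have to be made, C6-C2 and O9-C5. C6-S1 drops to a single bond and C2-C5 drops to a double bond. C6 carries two cyanomethyl groups and is doubly bonded to S1, which bears the positive charge and is joined to the negatively charged O9. The alkyne has the methyl group on C5 and the difluoromethyl group on C2. C5, C2, C6, S1 and O9 end up in one ring of five atoms, `CC1=C(C(F)F)C(CC#N)(CC#N)SO1`. The step drawn here, read from left to right, is a 1,3-dipolar cycloaddition of a sulfine (a thiocarbonyl oxide) to an alkyne.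

Three questions are open. How high does the saddle point stand above its starting complex? What happens to that height when the kind of energy changes? What happens to it when the level changes, with the geometries kept?

A number needs a convention, and here it is this: unless something else is named, an energy here is an electronic energy at ωB97M-V/def2-TZVP on geometries from B3LYP-D3(BJ)/def2-SVP in the gas phase, and a barrier is counted from the complex of the two partners. For this step the calculation finds a 27.1 kcal/mol barrier in electronic energy above the complex of the two partners at ωB97M-V/def2-TZVP//B3LYP-D3(BJ)/def2-SVP in the gas phase.

Now the kinds of energy, one after another. Zero-point energy is the next term, and the step then has a 27.2 kcal/mol barrier in electronic energy with zero-point energy above the complex of the two partners at ωB97M-V/def2-TZVP//B3LYP-D3(BJ)/def2-SVP in the gas phase. As a shift, going from electronic energy to electronic energy with zero-point energy at B3LYP-D3(BJ)/def2-SVP in the gas phase moves the barrier, counted from the complex of the two partners, by 0.1 kcal/mol, which counts as about the same. Enthalpy is the following term, and here the saddle point stands at a 26.2 kcal/mol barrier in enthalpy above the complex of the two partners at ωB97M-V/def2-TZVP//B3LYP-D3(BJ)/def2-SVP in the gas phase. Expressed as a shift, going from electronic energy to enthalpy at B3LYP-D3(BJ)/def2-SVP in the gas phase moves the barrier, counted from the complex of the two partners, by 1.0 kcal/mol, which counts as about the same.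

The free energy of activation is the difference in Gibbs free energy between the saddle point and the starting minimum, the quantity that enters the rate constant of the step. The harmonic treatment yields a 29.5 kcal/mol barrier in free energy (harmonic, 1 atm) above the complex of the two partners at ωB97M-V/def2-TZVP//B3LYP-D3(BJ)/def2-SVP in the gas phase. Seen as a shift, going from electronic energy to free energy (harmonic, 1 atm) at B3LYP-D3(BJ)/def2-SVP in the gas phase raises the barrier, counted from the complex of the two partners, by 2.4 kcal/mol.

What does the treatment of the low modes do? It brings a 28.7 kcal/mol barrier in free energy (low modes after Grimme, 1 atm) above the complex of the two partners at ωB97M-V/def2-TZVP//B3LYP-D3(BJ)/def2-SVP in the gas phase. In terms of the shift, going from electronic energy to free energy (low modes after Grimme, 1 atm) at B3LYP-D3(BJ)/def2-SVP in the gas phase raises the barrier, counted from the complex of the two partners, by 1.5 kcal/mol.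

And the standard state? The harmonic treatment then yields a 29.5 kcal/mol barrier in free energy (harmonic, 1 M) above the complex of the two partners at ωB97M-V/def2-TZVP//B3LYP-D3(BJ)/def2-SVP in the gas phase. The treatment of the low modes, finally, yields a 28.7 kcal/mol barrier in free energy (low modes after Grimme, 1 M) above the complex of the two partners at ωB97M-V/def2-TZVP//B3LYP-D3(BJ)/def2-SVP in the gas phase.

The remaining question concerns the level, on unchanged structures. With the saddle point and the minima on both sides kept as optimised at B3LYP-D3(BJ)/def2-SVP, the barrier in electronic energy above the complex of the two partners in the gas phase comes to 20.2 kcal/mol at B3LYP-D3(BJ)/def2-SVP, 25.3 kcal/mol at B3LYP-D3(BJ)/def2-TZVP, 25.0 kcal/mol at ωB97X-D/6-311+G(d,p), 29.7 kcal/mol at ωB97X-D/def2-TZVP and 27.1 kcal/mol at ωB97M-V/def2-TZVP. Each of these can also be read as a shift. For the first comparison, set against B3LYP-D3(BJ)/def2-SVP, B3LYP-D3(BJ)/def2-TZVP//B3LYP-D3(BJ)/def2-SVP raises the barrier, counted from the complex of the two partners, by 5.0 kcal/mol, both in electronic energy in the gas phase. For the second, set against B3LYP-D3(BJ)/def2-SVP, ωB97X-D/6-311+G(d,p)//B3LYP-D3(BJ)/def2-SVP raises the barrier, counted from the complex of the two partners, by 4.7 kcal/mol, both in electronic energy in the gas phase. For the third, set against B3LYP-D3(BJ)/def2-SVP, ωB97X-D/def2-TZVP//B3LYP-D3(BJ)/def2-SVP raises the barrier, counted from the complex of the two partners, by 9.5 kcal/mol, both in electronic energy in the gas phase.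

Where does the step lead, once the ring has closed?

The path has a reaction energy of -58.8 kcal/mol in electronic energy between the minima at the two ends of the path at B3LYP-D3(BJ)/def2-SVP in the gas phase.

The step has a reaction energy of -52.2 kcal/mol in electronic energy between the minima at the two ends of the path at ωB97M-V/def2-TZVP//B3LYP-D3(BJ)/def2-SVP in the gas phase.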